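Look first at what sits on the reacting atoms in `CC/[N:6]=[C:1](\C(C)C)[N:4](C)[C:8](C)=O>>CC[N:6](/[C:1](C(C)C)=[N:4]/C)[C:8](C)=O`. The step drawn here, read from left to right, is a 1,3-shift of an acyl group between the two nitrogens of an amidine.

On the left, C1 is the central carbon of the amidine: it carries an isopropyl group and stands between the two nitrogens. N6 is joined to C1 by a double bond and carries an ethyl group. N4 is joined to C1 by a single bond and carries two groups, a methyl group and the acetyl group. C8 is the carbonyl carbon of that acetyl group, and it bears a methyl group and a doubly bonded oxygen. Neither nitrogen bears a hydrogen, neither molecule as drawn holds a ring, and neither carries a formal charge. Reactant and product are isomers: the same atoms, joined differently.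

Four bonds change, all of them among N4, N6, C1 and C8. C8-N6 forms and C8-N4 breaks. N4-C1 rises to a double bond, and C1-N6 drops to a single bond. Each nitrogen stays bonded to C1 on both sides of the arrow, and the bond between C8 and its oxygen stands off the list of changes, as does the bond between C8 and its methyl group. No hydrogen changes place. The acetyl group is the one group that changes nitrogen; the isopropyl, ethyl and methyl groups keep their atoms.

What is new in the product `CC[N:6]([C:8](C)=O)/[C:1](=[N:4]/C)C(C)C` is the bond from N6 to the acetyl group and the double bond between C1 and N4: N6 now bears the ethyl and acetyl groups, and N4 bears a single methyl group.

Counted from the reactant at its lowest located minimum; in this class one molecule passes through the saddle point; all at B3LYP-D3(BJ)/def2-SVP, geometries and harmonic frequencies too, as an ideal gas at 298.15 K and 1 atm. A Gibbs free energy of activation adds to the electronic barrier the changes in zero-point energy, thermal enthalpy and, times minus the temperature, entropy. A correction of -1.1 kcal/mol leads from 28.5 kcal/mol in electronic energy to 27.4 kcal/mol in free energy. 59 reactions of the class are counted: their median correction is -1.3 kcal/mol, and four of five run from -2.1 kcal/mol to -0.5 kcal/mol; here it lies inside that range. For a further reaction of the class: its electronic barrier less 1.3 kcal/mol, margin 0.8 kcal/mol: enough in at least four of five counted reactions. 28.5 kcal/mol less 1.3 kcal/mol leaves 27.2 kcal/mol; computed: 27.4 kcal/mol; the gap, 0.2 kcal/mol, lies inside the margin.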